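What happens to each atom in this reaction, and what does each one carry at the end?

Start with the drawing, where every reacting atom carries a label: `C[SiH:4](C)[CH2:5][C:6](c1ccc(F)cc1)=[O:2]>>C[SiH:4](C)[O:2][C:6](c1ccc(F)cc1)=[CH2:5]`. The step drawn here, read from left to right, is a 1,3-shift of a silyl group from carbon to oxygen.

Look at the left-hand molecule atom by atom. Si4 bears two methyl groups and one hydrogen, and its fourth bond runs to C5. C5 is a methylene carbon with two hydrogens, and it links the silicon to C6. C6 is the carbonyl carbon of a ketone: it bears a double bond to O2 and a single bond to a phenyl ring. That ring has six carbons, and a fluorine stands on the ring carbon opposite the one bonded to C6. O2 is bonded to C6 alone and has no bond to silicon. So the molecule is a ketone with a dimethylsilyl group on the carbon next to the carbonyl group. Read along the chain and you meet Si4, C5, C6 and O2, which places the silicon and the oxygen at the two ends of a four-atom stretch.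

Now set the two sides next to each other. No atom is gained or lost, so the two molecules are isomers. Four bonds change. Si4-C5 breaks and Si4-O2 forms, so O2 now bridges the silicon and C6. C5-C6 rises to a double bond and C6-O2 drops to a single bond, which leaves C5 as a terminal methylene end and makes the product a silyl enol ether. The two methyl groups and the hydrogen on Si4 stay as they were, and so does the fluorinated ring on C6.

Both barriers are electronic energies in the gas phase, counted from the reactant at its lowest located minimum, on geometries from B3LYP-D3(BJ)/def2-SVP. This step's barrier is 33.1 kcal/mol at B3LYP-D3(BJ)/def2-SVP and 31.5 kcal/mol at B3LYP-D3(BJ)/def2-TZVP: it moves by -1.6 kcal/mol. Among the 83 steps of its class computed alike the median move is -1.6 kcal/mol; between -2.1 kcal/mol and -1.2 kcal/mol lie eight of ten: this step lies inside that span. Add the class's median to a barrier at B3LYP-D3(BJ)/def2-SVP: in eight of ten or more of these steps the sum lay within 0.5 kcal/mol of the barrier at B3LYP-D3(BJ)/def2-TZVP; on a next step of the class allow for as much. On this step itself 33.1 kcal/mol with the median added gives 31.5 kcal/mol, 0.0 kcal/mol from the 31.5 kcal/mol at B3LYP-D3(BJ)/def2-TZVP: within that allowance; taken as it is, the barrier at B3LYP-D3(BJ)/def2-SVP misses that at B3LYP-D3(BJ)/def2-TZVP by 1.6 kcal/mol; this step is itself among the 83 steps counted.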